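Read off the drawing `CC(=O)O/[CH:4]=[CH:1]/[C:3](C)=[CH2:9].C/[CH:5]=[CH:2]\C=O>>CC(=O)O[C@@H:4]1[CH:1]=[C:3](C)[CH2:9][C@@H:5](C)[C@H:2]1C=O`, an acetoxy group sits on C4, a methyl group on C3, a second methyl group on C5 and a formyl group on C2, while C9 is a methylene end. As drawn, from left to right, this step is a Diels-Alder reaction. Partner A is `[CH2:9]=[C:3](C)/[CH:1]=[CH:4]/OC(C)=O`, which bears C1, C3, C4 and C9, and partner B is `C/[CH:5]=[CH:2]\C=O`, which bears C2 and C5.

Two bonds have to form, C9-C5 and C4-C2, and they close a ring of six atoms. C5-C2, C9-C3 and C1-C4 each drop to a single bond, and C3-C1 rises to a double bond. Do the two new bonds grow at one pace, and which partner gives electrons?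

The transition state discussed here is exo, with formyl as the reference group, and s-cis. For the discussion of bond change, by bond order is meant the Wiberg bond order in the IAO basis, by charge the IAO charge, at B3LYP-D3(BJ)/def2-SVP. How far has each new bond come at this point? The optimised structure has C9-C5 at 2.07 Å and C4-C2 at 2.53 Å at the transition state. Along the path C9-C5 changes before C4-C2. In bond order, C9-C5 stands at 46% of its change in bond order at the transition state, and C4-C2 stands at 22% of its change in bond order. Within partner A the saddle point carries C9-C3 with a bond order of 1.41, C1-C4 with a bond order of 1.52 and C3-C1 with a bond order of 1.33. The drawn double bond of partner B appears as C5-C2 with a bond order of 1.39. On average the two forming bonds stand at 34% of their change in bond order, and this is an early transition state. The two forming bonds show a synchronicity of 0.65 at the transition state, and the path has a single stage.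

On the electrons, partner A has given up 0.14 e of charge at the transition state, and partner B has taken up 0.14 e of charge at the transition state. The frontier orbitals of the two partners offer two pairings, and the gap from the HOMO of partner A to the LUMO of partner B at B3LYP-D3(BJ)/def2-SVP, 4.3 eV, is smaller than the gap from the HOMO of partner B to the LUMO of partner A at B3LYP-D3(BJ)/def2-SVP, 6.0 eV.

How high is the climb to this point? Energies enter here, and unless something else is named, barriers are counted from the separated molecules and given in electronic energy, in the gas phase, at ωB97M-V/def2-TZVP//B3LYP-D3(BJ)/def2-SVP. The calculation arrives at a barrier that comes to 21.2 kcal/mol above the separated molecules, in electronic energy at ωB97M-V/def2-TZVP//B3LYP-D3(BJ)/def2-SVP in the gas phase. What does it cost to bend each partner into shape? The electronic distortion energy of partner B at B3LYP-D3(BJ)/def2-SVP in the gas phase, 11.9 kcal/mol, is smaller than that of partner A, 22.7 kcal/mol. The same geometry carries an electronic interaction energy of -20.3 kcal/mol between the two distorted partners at the transition state at B3LYP-D3(BJ)/def2-SVP in the gas phase. Where does the step end? It closes with a reaction energy that comes to -46.7 kcal/mol between the separate, relaxed molecules of the two sides, in electronic energy at ωB97M-V/def2-TZVP//B3LYP-D3(BJ)/def2-SVP in the gas phase.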